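The forecaster saw the drawn reaction and the bonds that change, and it saw no number of the calculation. The reaction is `C[N@@H+:3](c1ccc(F)cc1)[BH3-:9].[CH2:4]=[O:6]>>C[N:3](c1ccc(F)cc1)[BH2:9].[CH3:4][OH:6]`. The step drawn here, read from left to right, is a transfer of two hydrogens from an amine borane to a carbonyl group. Partner A is `[BH3-:9][N@@H+:3](C)c1ccc(F)cc1`, which bears N3, H9, H3 and B9, and partner B is `[CH2:4]=[O:6]`, which bears C4 and O6.

Read off the drawing, N3 in partner A bears a methyl group, a para-fluorophenyl ring, H3 and B9, and it carries a formal positive charge. B9 bears H9 and two further hydrogens, and it carries a formal negative charge. Partner B is formaldehyde, with C4 doubly bonded to O6. On the way across the arrow, B9-H9 and H3-N3 break, H9-C4 and H3-O6 form, and C4-O6 drops to a single bond. H9 thus travels from boron to carbon, and H3 from nitrogen to oxygen.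

What should the saddle point look like, and what should it cost? The forecaster reasoned that formaldehyde was so reactive and the step so strongly downhill that the transition state should sit early. B9-H9 would then be stretched from its normal length, and H9-C4 would still be long. The forecaster thought that the acidic proton on nitrogen should lower the barrier, and that the small carbonyl should lower it too.

The calculation locates a saddle point with a single imaginary frequency of 572i cm-1. Boron's hydrogen is the place to begin. The path opens with B9-H9 at 1.22 Å at the reactant end of the path and arrives at B9-H9 at 1.37 Å at the transition state. The forecast of 1.33 Å for B9-H9 turned out 0.04 Å too short, which counts as a hit.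

On the carbon side, the optimised structure has H9-C4 at 1.40 Å, on the way to H9-C4 at 1.11 Å at the product end of the path. The blind forecast of 1.52 Å for H9-C4 at the transition state turned out 0.12 Å too long.

What of the second hydrogen? H3 starts on nitrogen, with H3-N3 at 1.03 Å at the reactant end of the path. The saddle point has H3-N3 at 1.12 Å at the transition state beside H3-O6 at 1.41 Å. The path ends with H3-O6 at 0.97 Å at the product end of the path.

How far have the bonds come at that point? The charges are IAO charges and the bond orders are of Wiberg's kind, in the IAO basis, at B3LYP-D3(BJ)/def2-SVP. Among the forming bonds, the bond order of H9-C4 at the transition state, 0.42, is larger than that of H3-O6, 0.26. Among the breaking bonds, the bond order of H3-N3 at the transition state, 0.62, is larger than that of B9-H9, 0.53. Beside them stand C4-O6 with a bond order of 1.41 at the transition state and B9-N3 with a bond order of 0.87. Bond by bond, B9-H9 stands at 46% of its change in bond order, and H9-C4 stands at 44% of its change in bond order. For the second hydrogen, H3-O6 stands at 24% of its change in bond order, and H3-N3 stands at 24% of its change in bond order. The four forming and breaking bonds have made 35% of their change in bond order on average. Next to this stands a synchronicity of 0.80 at the transition state. The blind forecast that the transition state would be early holds: the saddle point is early. Along the path the bonds change in one stage.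

What moves in the mode that crosses the saddle point? H9-C4 makes up 47% of the stretching of the four forming and breaking bonds in the imaginary mode, and B9-H9 makes up 19% of the stretching of the four forming and breaking bonds in the imaginary mode.

Does charge move between the partners? Partner A has given up 0.27 e of charge at the transition state, and partner B has taken up 0.27 e of charge at the transition state. On the carbonyl oxygen the path opens with O6 with a charge of -0.36 e at the reactant end of the path and reaches O6 with a charge of -0.54 e at the transition state. At boron the path has B9 with a charge of -0.35 e at the reactant end of the path, then B9 with a charge of -0.17 e at the transition state. And the frontier orbitals? The gap from the HOMO of partner B to the LUMO of partner A at B3LYP-D3(BJ)/def2-SVP, 6.3 eV, is larger than the gap from the HOMO of partner A to the LUMO of partner B at B3LYP-D3(BJ)/def2-SVP, 5.8 eV.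

What do the partners spend to reach this geometry, and what do they get back? Energies are given in free energy (harmonic, 1 atm) at ωB97M-V/def2-TZVP//B3LYP-D3(BJ)/def2-SVP in the gas phase and a barrier is counted from the complex of the two partners, unless something else is named. The electronic distortion energy of partner B at B3LYP-D3(BJ)/def2-SVP in the gas phase, 11.6 kcal/mol, is smaller than that of partner A, 17.4 kcal/mol. Against that stands an electronic interaction energy of -34.0 kcal/mol between the two distorted partners at the transition state at B3LYP-D3(BJ)/def2-SVP in the gas phase.

What is the step worth from end to end? The calculation arrives at a reaction energy of -22.4 kcal/mol in free energy (harmonic, 1 atm) between the minima at the two ends of the path at ωB97M-V/def2-TZVP//B3LYP-D3(BJ)/def2-SVP in the gas phase.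

How high is the climb? On the geometries optimised at B3LYP-D3(BJ)/def2-SVP, the saddle point's and those of the minima on both sides, the barrier in free energy (harmonic, 1 atm) above the complex of the two partners in the gas phase comes to 8.0 kcal/mol at B3LYP-D3(BJ)/def2-SVP, 9.2 kcal/mol at B3LYP-D3(BJ)/def2-TZVP, 10.7 kcal/mol at M06-2X/6-311+G(d,p), 11.8 kcal/mol at M06-2X/6-31G(d) and 12.7 kcal/mol at ωB97M-V/def2-TZVP. The blind forecast of 20.0 kcal/mol for the barrier in free energy (harmonic, 1 atm) above the complex of the two partners at ωB97M-V/def2-TZVP//B3LYP-D3(BJ)/def2-SVP in the gas phase turned out 7.3 kcal/mol too high.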